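`COc1cccc([C:6]#[CH:4])c1.C[S:9][OH:8]`

Exam question: of C6-H8, C4-S9 and O8-H8, which bonds have to be made and which broken in `COc1cccc([C:6]#[CH:4])c1.C[S:9][OH:8]>>COc1cccc(/[CH:6]=[CH:4]/[S@@:9](C)=[O:8])c1`?

The step drawn here, read from left to right, is a syn addition of a sulfenic acid to an alkyne over five centres, giving the vinyl sulfoxide.

The bonds to make are C6-H8 and C4-S9, and the bond to break is O8-H8. The alkyne `[CH:4]#[C:6]c1cccc(OC)c1` is a terminal one: C4 carries its own hydrogen, and C6 is joined to a benzene ring. That ring also bears a methoxy group, meta to the carbon that holds C6. In the sulfenic acid `C[S:9][OH:8]`, S9 carries a methyl group and O8, and O8 carries H8. H8 passes from O8 to C6, and S9 bonds to C4. C6-C4, drawn triple in the alkyne, is drawn double in the product `COc1cccc(/[CH:6]=[CH:4]/[S@@:9](C)=[O:8])c1`. The sulfur-oxygen link, drawn single in the acid, is drawn double in the product. C6 now bears the former H8 and the aryl ring, and C4 bears its hydrogen and the sulfur. The aryl ring and the sulfur are drawn on opposite sides of the alkene, which puts H8 and S9 on one side. The sulfur, bonded to C4, O8 and the methyl group, is drawn with a defined configuration.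

Every structure stays as optimised in the gas phase; a solvent model changes the energy alone; barriers are told in electronic energy, at B3LYP-D3(BJ)/def2-SVP; every barrier is taken from the separated molecules. From the gas phase to a conductor-like polarizable continuum model of toluene this step's barrier goes from 9.4 kcal/mol to 11.0 kcal/mol: a change of +1.6 kcal/mol. In the class as counted, 338 steps, the median shift of the barrier is +1.8 kcal/mol; eight of ten lie between +1.4 kcal/mol and +2.1 kcal/mol; this step belongs to those counted and lies within that span. When a further step of the class is taken up, the estimate of the barrier in the conductor-like model of toluene is the value in the gas phase plus 1.8 kcal/mol, in most cases within 0.4 kcal/mol, the span's greatest distance from the median; no error of a continuum model is in that margin, only the spread of the shift. This step's barrier by the rule is 9.4 kcal/mol plus 1.8 kcal/mol, which is 11.2 kcal/mol; the barrier computed in the conductor-like model of toluene is 11.0 kcal/mol, a distance of 0.2 kcal/mol, inside the margin; with nothing added the gap would be 1.6 kcal/mol.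

How often such an estimate holds was counted on some computed cases of the class; for further cases it may hold less often.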